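`C[C@@H:3]1[CH:2]=[C:8](OC(F)(F)F)[O:7]1`

On the left of this reaction a methyl group and a hydrogen sit on C3, a single hydrogen sits on C2, and a trifluoromethoxy group sits on C8: `C[C@@H:3]1[CH:2]=[C:8](OC(F)(F)F)[O:7]1>>C/[CH:3]=[CH:2]/[C:8](OC(F)(F)F)=[O:7]`. As drawn, from left to right, this step is a four-electron ring opening of a 2H-oxete.

The starting molecule is a four-membered ring of O7, C3, C2 and C8, with one oxygen and three carbons. C3 is the saturated ring carbon and the one stereocentre of the molecule, joined to O7 and to C2. C2 and C8 are the two alkene carbons of the ring. C8 carries two oxygens: the ring oxygen O7 and the oxygen of the trifluoromethoxy group. O7 links C3 and C8 by two single bonds. The methyl group stands directly on C3, while the trifluoromethyl group stands outside the ring, one oxygen away from C8. Nothing is added or lost in the step: reactant and product are isomers.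

O7-C3 breaks, and the ring opens. O7-C8 rises to a double bond. C2-C3 rises to a double bond. C8-C2 drops to a single bond. The product is an open-chain trifluoromethyl ester. C8 now bears O7 as a carbonyl oxygen, with the trifluoromethoxy group still on it. The new alkene between C2 and C3 is drawn trans, with the methyl group on C3 and the ester carbon on C2 across it, and C3 is no longer a stereocentre.

Barriers from the reactant at its lowest located minimum, in electronic energy, in the gas phase, on geometries optimised at B3LYP-D3(BJ)/def2-SVP. The barrier of this step: 18.3 kcal/mol at B3LYP-D3(BJ)/def2-SVP; 16.3 kcal/mol at B3LYP-D3(BJ)/def2-TZVP; the move, -2.0 kcal/mol. For that change the class's median is -1.8 kcal/mol over 206 steps computed alike; eight of ten lie between -2.4 kcal/mol and -1.3 kcal/mol; this step lies inside that span. Add the class's median to a barrier at B3LYP-D3(BJ)/def2-SVP: in eight of ten or more of these steps the sum lay within 0.6 kcal/mol of the barrier at B3LYP-D3(BJ)/def2-TZVP; on a next step of the class allow for as much. On this step itself 18.3 kcal/mol with the median added gives 16.5 kcal/mol, 0.2 kcal/mol from the 16.3 kcal/mol at B3LYP-D3(BJ)/def2-TZVP: within that allowance; with nothing added the two barriers lie 2.0 kcal/mol apart; this step is itself among the 206 steps counted.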